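`[CH:9]#[N+:4][O-:2].C=CC(=O)[CH:7]=[CH2:6]`

What happens to this ring closure when the hydrogen on C9 is replaced by bromine?

Begin with the bonds that have to be made and broken. C9-C6 forms and O2-C7 forms, C9-N4 goes from a triple to a double bond, and C6-C7 drops to a single bond. The product carries a ring of five atoms. Both members use `C=CC(=O)[CH:7]=[CH2:6]`. The other molecule is `[CH:9]#[N+:4][O-:2]` in the hydrogen member and `[O-][N+]#CBr` in the bromo member.

Now look at where the change sits. The varied group stands on C9. C9 is an atom that gains a bond: it is one end of the new C9-C6 bond.

That leaves several open questions. How high is the barrier in each member? How long is C9-C6 at each transition state? Does O2-C7, the other new bond, show any difference? Where does each step end?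

Unless something else is named, an energy here is an electronic energy at ωB97M-V/def2-TZVP on geometries from B3LYP-D3(BJ)/def2-SVP in the gas phase, and a barrier is counted from the separated molecules. In the calculation, going from the hydrogen member to the bromo member lowers the barrier in electronic energy above the separated molecules at ωB97M-V/def2-TZVP//B3LYP-D3(BJ)/def2-SVP in the gas phase by 3.7 kcal/mol, from 10.2 kcal/mol to 6.5 kcal/mol.

Take the transition states next, beginning with the bond that ends on the carbon bearing the varied group. In the optimised structures, C9-C6 at the transition state of the bromo member, 2.23 Å, is longer than that bond at the transition state of the hydrogen member, 2.15 Å.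

The next bond to ask about is O2-C7, where O2 stands two bonds away from C9. Bond orders come in here. Bond orders are Wiberg bond orders in the IAO basis, at B3LYP-D3(BJ)/def2-SVP. How far have the two forming bonds come, and how evenly do they change? The two members are about the same in the O2-C7 distance, the mean share of their change in bond order that the two forming bonds have made and the synchronicity, all at the transition state. As for the position along the path, the transition state is early in both members.

Where does the step end? Each member arrives at a product with the ring closed: `C=CC(=O)[C@@H]1CC=NO1` for the hydrogen member, `C=CC(=O)[C@H]1CC(Br)=NO1` for the bromo member. The reaction energy in electronic energy between the separate, relaxed molecules of the two sides at ωB97M-V/def2-TZVP//B3LYP-D3(BJ)/def2-SVP in the gas phase for the hydrogen member, -49.0 kcal/mol, is higher than that for the bromo member, -57.5 kcal/mol.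

A second look at the barriers comes from the calculation that produced the geometries, and there the barrier in electronic energy above the separated molecules at B3LYP-D3(BJ)/def2-SVP in the gas phase for the hydrogen member, 5.4 kcal/mol, is higher than that for the bromo member, 1.7 kcal/mol.

Does the C9-C6 distance at the transition state go along with the barrier in this pair?

In this pair the lower barrier in electronic energy above the separated molecules at ωB97M-V/def2-TZVP//B3LYP-D3(BJ)/def2-SVP in the gas phase goes with the longer C9-C6 distance at the transition state.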